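How far does the barrier of this step shift between two calculations on the same geometries, and what do I allow for on the next step of its kind?

Start with the groups at the reacting atoms in the drawing: `CO[C:10]1=[C:1](C)[C@:4]2(C)[CH:6]=[CH:7][C@H:8]1[C:2](=O)[O:5]2>>CO[c:10]1[cH:8][cH:7][cH:6][c:4](C)[c:1]1C.O=[C:2]=[O:5]`.

The step drawn here, read from left to right, is a retro-Diels-Alder loss of carbon dioxide from the bicyclic adduct of a 2-pyrone and an alkyne.

The reactant is a bicycle with two bridgehead carbons, C4 and C8, joined by three bridges of two atoms each. One bridge is C1 and C10, joined by a carbon-carbon double bond; another is C6 and C7, joined by a second double bond; the third is the ring oxygen O5 and the carbonyl carbon C2. C4 carries a methyl group and O5, while C8 carries a hydrogen and C2. Beside C4, a second methyl group sits on C1; beside C8, a methoxy group sits on C10. Two bonds break, C8-C2 and C4-O5, and the bridge leaves as carbon dioxide, in which O5-C2 rises to a double bond. New in the other product is a benzene ring of six carbons, where C4 bears its methyl group and no oxygen, and C8 bears its hydrogen and no carbonyl carbon.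

Barriers from the reactant at its lowest located minimum, in electronic energy, in the gas phase, on geometries optimised at B3LYP-D3(BJ)/def2-SVP.

-0.7 kcal/mol: by so much this step's barrier moves from M06-2X/def2-TZVP, 13.4 kcal/mol, to ωB97M-V/def2-TZVP, 12.7 kcal/mol.

That move has a median of -0.4 kcal/mol in its class (357 steps computed alike) and runs from -0.7 kcal/mol to -0.1 kcal/mol in eight of ten: this step lies at the lower edge of that span.

The barrier at M06-2X/def2-TZVP with the class's median added came within 0.3 kcal/mol of the barrier at ωB97M-V/def2-TZVP in eight of ten or more of these steps: allow for as much on a next step of the class.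

Left as it stands, this step's 13.4 kcal/mol at M06-2X/def2-TZVP lies 0.7 kcal/mol from its barrier at ωB97M-V/def2-TZVP; adding the median gives 13.0 kcal/mol and leaves 0.3 kcal/mol: within the allowance.

The 357 steps counted include this step.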